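Look at the reactant with me, `O=[N+]([O-])c1ccc([CH2:9]/[CH:2]=[CH:8]\[CH:5]=[CH2:3])cc1`, and read off what sits where. C9 is a methylene carbon that carries H9. On one side it is bonded to a benzene ring with a nitro group at the opposite position; on the other side it is bonded to C2. From C2 a chain of four carbons runs on: C2, C8, C5 and the terminal methylene C3, drawn with double bonds at C2-C8 and at C5-C3.

Now the product, `O=[N+]([O-])c1ccc(/[CH:9]=[CH:2]/[CH:8]=[CH:5]\[CH3:3])cc1`. Where has H9 gone? It sits on C3, which has become a methyl group. Bond H9-C9 breaks and bond H9-C3 forms. And the chain? C9-C2 rises to a double bond and C8-C5 rises to a double bond. C2-C8 drops to a single bond and C5-C3 drops to a single bond. You see that the two double bonds of the product now start at the carbon next to the nitrophenyl ring.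

The saddle point and the minima on both sides were optimised at B3LYP-D3(BJ)/def2-SVP; every other level enters as a single point on those structures. What does a change of level do to the height of this barrier? How far apart do the numbers lie?

You need a convention for the energies, and it is this: barriers are counted from the reactant at its lowest located minimum; unless something else is named they are given in electronic energy, in the gas phase, at B3LYP-D3(BJ)/def2-SVP.

Take the shifts, beginning with the same functional in the other basis set. In the calculation, going from B3LYP-D3(BJ)/def2-SVP to B3LYP-D3(BJ)/def2-TZVP//B3LYP-D3(BJ)/def2-SVP, in electronic energy in the gas phase, raises the barrier, counted from the reactant at its lowest located minimum, by 1.6 kcal/mol. What about the second functional in the original basis set? Here going from B3LYP-D3(BJ)/def2-SVP to PBE0-D3(BJ)/def2-SVP//B3LYP-D3(BJ)/def2-SVP, in electronic energy in the gas phase, lowers the barrier, counted from the reactant at its lowest located minimum, by 1.8 kcal/mol. For the third functional, going from B3LYP-D3(BJ)/def2-SVP to ωB97M-V/def2-TZVP//B3LYP-D3(BJ)/def2-SVP, in electronic energy in the gas phase, raises the barrier, counted from the reactant at its lowest located minimum, by 4.6 kcal/mol.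

Next come the barriers themselves, in that same order of levels. As computed, the barrier in electronic energy above the reactant at its lowest located minimum in the gas phase, always with the saddle point and the minima on both sides as optimised at B3LYP-D3(BJ)/def2-SVP, comes to 30.7 kcal/mol at B3LYP-D3(BJ)/def2-SVP, 32.3 kcal/mol at B3LYP-D3(BJ)/def2-TZVP, 28.9 kcal/mol at PBE0-D3(BJ)/def2-SVP and 35.3 kcal/mol at ωB97M-V/def2-TZVP.

And how do the two sides of the step compare in energy? At the geometry's own level the calculation finds a reaction energy of -7.8 kcal/mol in electronic energy between the separate, relaxed molecules of the two sides at B3LYP-D3(BJ)/def2-SVP in the gas phase. Changing the basis set yields a reaction energy of -7.2 kcal/mol in electronic energy between the separate, relaxed molecules of the two sides at B3LYP-D3(BJ)/def2-TZVP//B3LYP-D3(BJ)/def2-SVP in the gas phase. With the second functional you get a reaction energy of -7.7 kcal/mol in electronic energy between the separate, relaxed molecules of the two sides at PBE0-D3(BJ)/def2-SVP//B3LYP-D3(BJ)/def2-SVP in the gas phase. The third functional gives a reaction energy of -4.6 kcal/mol in electronic energy between the separate, relaxed molecules of the two sides at ωB97M-V/def2-TZVP//B3LYP-D3(BJ)/def2-SVP in the gas phase.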